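`O=[N+]([O-])/[CH:6]=[CH:8]/[CH:5]=[CH2:7].C1CC1[CH:1]=[O:4]`

Student: How high is the barrier of this cycloaddition, and how does the number depend on the level at which it is evaluated?

Tutor: Begin with the ring of six reacting atoms at the saddle point: C1, O4, C7, C5, C8 and C6. Four of them come from the nitro-substituted diene `O=[N+]([O-])/[CH:6]=[CH:8]/[CH:5]=[CH2:7]`, where the nitro group stands on C6 and C7 is the free methylene end. The other two are the carbonyl carbon and oxygen of the aldehyde `C1CC1[CH:1]=[O:4]`, whose C1 also bears the cyclopropyl ring.

Now read the changes off the drawn structures. C6-C1 forms, and C7-O4 forms. C6-C8 drops to a single bond, and C5-C7 drops to a single bond. C8-C5 rises to a double bond. C1-O4 drops to a single bond. What comes out is `O=[N+]([O-])[C@@H:6]1[CH:8]=[CH:5][CH2:7][O:4][C@H:1]1C1CC1`, a heterocycle with one oxygen in it, carrying the nitro group and the cyclopropyl ring on neighbouring carbons. The approach treated here is the exo one.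

The saddle point and the minima on both sides were optimised at B3LYP-D3(BJ)/def2-SVP in the gas phase; the other levels are single points on those structures. What does each of them do to the barrier, and in which direction?

A convention before any energy: energies are given in electronic energy at B3LYP-D3(BJ)/def2-SVP in the gas phase, unless something else is named, and a barrier is counted from the separated molecules.

Take the shifts one level at a time. With the related level on the same basis set, set against B3LYP-D3(BJ)/def2-SVP, B3LYP/def2-SVP//B3LYP-D3(BJ)/def2-SVP raises the barrier, counted from the separated molecules, by 8.8 kcal/mol, both in electronic energy in the gas phase. For the remaining level, set against B3LYP-D3(BJ)/def2-SVP, ωB97X-D/6-311+G(d,p)//B3LYP-D3(BJ)/def2-SVP raises the barrier, counted from the separated molecules, by 6.1 kcal/mol, both in electronic energy in the gas phase.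

Now the barriers themselves, in the same order of levels: keeping the structures of the saddle point and of the minima on both sides as B3LYP-D3(BJ)/def2-SVP gave them, the barrier in electronic energy above the separated molecules in the gas phase is 19.4 kcal/mol at B3LYP-D3(BJ)/def2-SVP, 28.2 kcal/mol at B3LYP/def2-SVP and 25.5 kcal/mol at ωB97X-D/6-311+G(d,p).

The reaction energies belong in a paragraph of their own. The geometry's own level yields a -22.8 kcal/mol reaction energy in electronic energy between the separate, relaxed molecules of the two sides at B3LYP-D3(BJ)/def2-SVP in the gas phase. Next stands a -15.2 kcal/mol reaction energy in electronic energy between the separate, relaxed molecules of the two sides at B3LYP/def2-SVP//B3LYP-D3(BJ)/def2-SVP in the gas phase. The calculation ends with a -23.0 kcal/mol reaction energy in electronic energy between the separate, relaxed molecules of the two sides at ωB97X-D/6-311+G(d,p)//B3LYP-D3(BJ)/def2-SVP in the gas phase.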